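In `C1CC1[C:5]#[CH:2].C[B:4](C)[Cl:1]>>C[B:4](C)/[CH:2]=[C:5](/C1CC1)[Cl:1]` three bonds are at stake: C2-B4 forms, C5-Cl1 forms and B4-Cl1 breaks. What does that mean atom by atom? In `C[B:4](C)[Cl:1]`, boron carries two methyl groups and the chlorine. In the product, B4 carries the same two methyl groups and C2, while Cl1 has moved to C5, the carbon that bears the three-membered ring. C2 and C5 are joined by a triple bond on the left and a double bond on the right, and as drawn, B4 and Cl1 stand on the same side of that double bond. The step drawn here, read from left to right, is a haloboration of an alkyne, boron and the halogen adding to one side over four centres.

What has to be known next? How high is the barrier, and how much of that number belongs to the level of theory? The saddle point and the minima on both sides were optimised at B3LYP-D3(BJ)/def2-SVP. The levels PBE0-D3(BJ)/def2-SVP and ωB97M-V/def2-TZVP are single points on those geometries. One convention comes ahead of any number: the level is B3LYP-D3(BJ)/def2-SVP in the gas phase, the energies are given in electronic energy and a barrier is counted from the separated molecules, unless something else is named.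

What does each change of level do to the barrier, and in which direction? The level that keeps the basis set of the geometry's own level comes first: set against B3LYP-D3(BJ)/def2-SVP, PBE0-D3(BJ)/def2-SVP//B3LYP-D3(BJ)/def2-SVP lowers the barrier, counted from the separated molecules, by 2.6 kcal/mol; both barriers are in electronic energy in the gas phase. The level that differs in both functional and basis set comes next: set against B3LYP-D3(BJ)/def2-SVP, ωB97M-V/def2-TZVP//B3LYP-D3(BJ)/def2-SVP raises the barrier, counted from the separated molecules, by 3.7 kcal/mol; both barriers are in electronic energy in the gas phase.

A shift alone leaves the reader asking where each barrier actually stands. At the level of the geometry, the calculation has a barrier of 8.2 kcal/mol above the separated molecules, in electronic energy at B3LYP-D3(BJ)/def2-SVP in the gas phase. The next single point gives the step a barrier of 5.6 kcal/mol above the separated molecules, in electronic energy at PBE0-D3(BJ)/def2-SVP//B3LYP-D3(BJ)/def2-SVP in the gas phase. The remaining level assigns it a barrier of 11.9 kcal/mol above the separated molecules, in electronic energy at ωB97M-V/def2-TZVP//B3LYP-D3(BJ)/def2-SVP in the gas phase.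

One check is still open: what energy separates the two sides of the step, and how far does that number differ from level to level? The level of the geometry yields a -17.9 kcal/mol reaction energy between the separate, relaxed molecules of the two sides, in electronic energy at B3LYP-D3(BJ)/def2-SVP in the gas phase. The next single point comes with a -21.1 kcal/mol reaction energy between the separate, relaxed molecules of the two sides, in electronic energy at PBE0-D3(BJ)/def2-SVP//B3LYP-D3(BJ)/def2-SVP in the gas phase. The remaining level brings a -13.7 kcal/mol reaction energy between the separate, relaxed molecules of the two sides, in electronic energy at ωB97M-V/def2-TZVP//B3LYP-D3(BJ)/def2-SVP in the gas phase.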